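Study notes on one step: `FC(F)(F)c1cccc([C:8]#[N+:4][O-:6])c1.[CH:9]#[CH:2]>>FC(F)(F)c1cccc(-[c:8]2[n:4][o:6][cH:2][cH:9]2)c1`.

On seeing these structures the forecaster thought that the dipole on the aryl ring would add to the triple bond in a single event.

The step drawn here, read from left to right, is a 1,3-dipolar cycloaddition of a nitrile oxide to an alkyne.

Partner A is `[O-:6][N+:4]#[C:8]c1cccc(C(F)(F)F)c1`, which bears N4, O6 and C8, and partner B is `[CH:9]#[CH:2]`, which bears C2 and C9.

Reading the drawing: C8 and N4 are joined by a triple bond, and N4 is bonded to O6. N4 bears a formal positive charge and O6 a formal negative one. C8 also carries the aryl ring, with the trifluoromethyl group in the meta position. C9 and C2 are joined by a triple bond, and each carries one hydrogen. C8-C9 forms and O6-C2 forms, and the new five-membered ring holds C8, N4, O6, C2 and C9.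

The forecaster reasoned that two strong sigma bonds would replace two weak pi bonds, and that the step should be strongly exothermic. From that the forecaster inferred an early transition state with both forming bonds still long. The forecaster judged that the aryl ring should delocalize the dipole and stabilize the reactant slightly, which would raise the barrier. The forecaster expected the trifluoromethyl group to have a small effect on the barrier because a neutral partner would give it little leverage. The forecaster argued that the two ends of partner B should be electronically alike, so any difference between the forming bonds would come from the dipole alone. The forecaster reasoned, mistakenly, that carbon-carbon overlap should develop at a shorter distance, and that the oxygen end would be the more diffuse partner; in fact carbon's valence orbitals are more diffuse than oxygen's and begin to overlap at longer range. The forecaster expected the forming carbon-oxygen distance to be somewhat longer than the forming carbon-carbon distance. From all this the forecaster inferred one figure for the barrier and one figure for each forming distance.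

Now the calculation. The saddle point joining the two sides has a single imaginary frequency of 434i cm-1. How long are the forming bonds there? The optimised structure has C8-C9 measuring 2.22 Å at the transition state.

The forecast of 2.22 Å for C8-C9 was exactly right, which counts as a hit.

Across the ring, the other contact is O6-C2 measuring 2.35 Å.

The forecast of 2.35 Å for O6-C2 was exactly right, which counts as a hit.

For scale, the finished ring has C8-C9 measuring 1.43 Å at the product end of the path and O6-C2 measuring 1.34 Å. The motion across the saddle point divides like this: of the stretching of the two forming bonds in the imaginary mode, C8-C9 makes up 68%, and of the stretching of the two forming bonds in the imaginary mode, O6-C2 makes up 32%.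

On to the energies. Energies are given in electronic energy at ωB97M-V/def2-TZVP//B3LYP-D3(BJ)/def2-SVP in the gas phase and a barrier is counted from the separated molecules, unless something else is named. Across the step the calculation has a -86.4 kcal/mol reaction energy in electronic energy between the separate, relaxed molecules of the two sides at ωB97M-V/def2-TZVP//B3LYP-D3(BJ)/def2-SVP in the gas phase. The climb to the saddle point comes out as a 14.2 kcal/mol barrier in electronic energy above the separated molecules at ωB97M-V/def2-TZVP//B3LYP-D3(BJ)/def2-SVP in the gas phase; the blind forecast of 14.5 kcal/mol for the barrier in electronic energy above the separated molecules at ωB97M-V/def2-TZVP//B3LYP-D3(BJ)/def2-SVP in the gas phase was 0.3 kcal/mol too high, which counts as a hit.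

Next, the frontier orbitals of each partner. Partner A has the HOMO of partner A at -6.9 eV at B3LYP-D3(BJ)/def2-SVP and the LUMO of partner A at -2.0 eV at B3LYP-D3(BJ)/def2-SVP. Partner B has the HOMO of partner B at -8.0 eV at B3LYP-D3(BJ)/def2-SVP and the LUMO of partner B at 1.0 eV at B3LYP-D3(BJ)/def2-SVP. Pairing them across the two molecules, the gap from the HOMO of partner A to the LUMO of partner B at B3LYP-D3(BJ)/def2-SVP, 7.8 eV, is larger than the gap from the HOMO of partner B to the LUMO of partner A at B3LYP-D3(BJ)/def2-SVP, 6.0 eV.

Where does the charge go? The bond orders are of Wiberg's kind, in the IAO basis and the charges are IAO charges, at B3LYP-D3(BJ)/def2-SVP. The two molecules carry a net charge of -0.01 e on partner A at the transition state and a net charge of 0.01 e on partner B at the transition state. Two atoms of the new ring deserve a line of their own. On the dipole there is O6 with a charge of -0.36 e at the reactant end of the path, then O6 with a charge of -0.29 e at the transition state. On the other molecule there is C2 with a charge of -0.19 e at the reactant end of the path, then C2 with a charge of -0.15 e at the transition state.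

Last question: how far along is the saddle point? The forming pair stands at C8-C9 with a bond order of 0.27 and O6-C2 with a bond order of 0.20. In the old framework there are N4-O6 with a bond order of 1.44, C8-N4 with a bond order of 2.07 and C9-C2 with a bond order of 2.69. As progress, C8-C9 has covered 22% of the way to its product bond order, and O6-C2 has covered 16% of the way to its product bond order. The two forming bonds have made 19% of their change in bond order on average, and the calculation has a synchronicity of 0.86 at the transition state.

The blind forecast that the transition state would be early holds: the saddle point is early.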